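Trimethylsilyl member, then methyl member: `C[Si](C)(C)[N:4]=[N+:9]=[N-:1].NC(=O)[CH:2]=[CH2:5]>>C[Si](C)(C)[N:4]1[N:9]=[N:1][C@@H:2](C(N)=O)[CH2:5]1` and `C[N:4]=[N+:9]=[N-:1].NC(=O)[CH:2]=[CH2:5]>>C[N:4]1[N:9]=[N:1][C@H:2](C(N)=O)[CH2:5]1`.

The pair shown is made of two reactions of a single class: each time, from left to right as drawn, a 1,3-dipolar cycloaddition of an azide to an alkene.

Same in both: the alkene on the left-hand side, with its amide group on C2 and C5 as the methylene end, and the azide chain N4, N9, N1 standing beside it as a separate molecule. The right-hand side is one molecule each time, with a five-membered ring running N4, N9, N1, C2, C5. That side has two bonds the left-hand side lacks: N4-C5 forms and N1-C2 forms. N4-N9 drops to a single bond, and C5-C2 drops to a single bond. The formal charges of the azide chain, plus on N9 and minus on N1, are gone from the right-hand side. The amide group is still on C2, now a ring carbon.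

One group is changed. The trimethylsilyl member has a trimethylsilyl group on N4, attached through silicon; the methyl member has a methyl group on N4, attached through carbon. On the left-hand side this group sits at the end of the azide chain, directly on N4, an atom whose bonds change. On the right-hand side it sits on that same atom, now a ring nitrogen joined to N9 and C5.

A difference of 1.0 kcal/mol or less is too close to call; above that, the lower reaction energy is the more negative or less positive one; reactants and products keep their gas-phase structures, and the solvent model is applied to these in a single-point calculation; one definition serves both members: right-hand side less left-hand side, taken between the separate, relaxed molecules of the two sides; only the medium changes; the reaction energies stay electronic and at B3LYP-D3(BJ)/def2-SVP.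

In the gas phase the trimethylsilyl member shows a reaction energy of -24.2 kcal/mol, the methyl member one of -31.9 kcal/mol; the two differ by 7.7 kcal/mol, with the methyl member the lower.

The trimethylsilyl member's reaction energy in a conductor-like polarizable continuum model of toluene amounts to -23.0 kcal/mol, the methyl member's to -30.8 kcal/mol: a difference of 7.8 kcal/mol, and the methyl member lies lower.

The difference, the methyl member's reaction energy less the trimethylsilyl member's, is itself a reaction energy: that of a formal exchange, the methyl member's reaction run forwards and the trimethylsilyl member's run backwards.

From the gas phase to the conductor-like model of toluene, +1.2 kcal/mol is the shift of the trimethylsilyl member's reaction energy and +1.1 kcal/mol that of the methyl member's; the difference reads -7.7 kcal/mol in the gas phase and -7.8 kcal/mol in the conductor-like model of toluene and so changes by 0.1 kcal/mol.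

For 837 counted pairs from 758 reactions of the class, a reaction energy shifts by 0.5 kcal/mol in the median, a difference by 0.3 kcal/mol (sizes only); eight in ten differences change by 0.7 kcal/mol at most; ranking is possible in the gas phase for 574 pairs: in the conductor-like model of toluene the ranking comes out the same in 541, opposite in none, too close to call in 33; this pair was itself counted for the class.

If a pair is a new one of this class, estimate the difference in the conductor-like model of toluene by the one in the gas phase; eight times out of ten the two lie within 0.7 kcal/mol; in 541 of the 574 ranked pairs the lower member stays the same; for a single reaction energy the median shift is 0.5 kcal/mol: above a difference's 0.3 kcal/mol, yet under twice that; the accuracy of the continuum model is not what these counts test.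

This pair: a change of 0.1 kcal/mol in the difference, within the 0.7 kcal/mol that covers eight pairs in ten; the ranking is the same both times: the methyl member lies lower in the gas phase and in the conductor-like model of toluene.

How often such an estimate holds was counted on some computed cases of the class; for further cases it may hold less often.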